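The bonds to be made and broken are read from `CC/[N:1]=[C:5](\c1ccncc1)[N:2](C)[C:8](C)=O>>CC[N:1](/[C:5](c1ccncc1)=[N:2]/C)[C:8](C)=O`: C8-N1 forms and C8-N2 breaks. As drawn, from left to right, this step is a 1,3-shift of an acyl group between the two nitrogens of an amidine. The reactant `CC/[N:1]=[C:5](\c1ccncc1)[N:2](C)[C:8](C)=O` has a central carbon, C5, set between two differently substituted nitrogens. N1 bears an ethyl group and is joined to C5 by the drawn double bond. N2 is joined to C5 by a single bond and bears a methyl group and the acetyl group. The third substituent on C5 is a pyridine ring, a six-membered ring with one nitrogen, attached through the ring carbon opposite that nitrogen. The ring nitrogen is no part of any bond that changes. C8 is the carbonyl carbon of the acetyl group; besides N2 it bears a methyl group and its oxygen, and both stay on C8 through the step. As drawn, N1 has no bond to C8: the connection between them runs through C5 and N2, in the open chain N1, C5, N2, C8. The double bond at N1 is drawn with a defined geometry, with the ethyl group and the pyridine ring on the same side of it. In the product `CC[N:1]([C:8](C)=O)/[C:5](=[N:2]/C)c1ccncc1`, C5-N1 drops to a single bond and N2-C5 rises to a double bond. N1 now bears the ethyl group and the acetyl group, while N2 bears the methyl group alone besides C5, and that methyl group is drawn on the same side of the new double bond as the pyridine ring. Geometries from B3LYP-D3(BJ)/def2-SVP; on them electronic energies in the gas phase, barriers from the reactant at its lowest located minimum. From B3LYP-D3(BJ)/def2-SVP to B3LYP-D3(BJ)/def2-TZVP this step's barrier goes from 30.6 kcal/mol to 31.0 kcal/mol: by +0.4 kcal/mol. Among the 51 steps of its class computed alike the median move is +0.2 kcal/mol; between -0.3 kcal/mol and +1.0 kcal/mol lie eight of ten: this step lies inside that span. Between B3LYP-D3(BJ)/def2-SVP and B3LYP-D3(BJ)/def2-TZVP the class's median move is small, +0.2 kcal/mol: on a next step of this class computed alike it is the allowance that counts: 0.8 kcal/mol around the barrier at B3LYP-D3(BJ)/def2-SVP with the median added, as in eight of ten or more of these steps. On this step itself 30.6 kcal/mol with the median added gives 30.8 kcal/mol, 0.2 kcal/mol from the 31.0 kcal/mol at B3LYP-D3(BJ)/def2-TZVP: within that allowance; without the median added the miss is 0.4 kcal/mol; this step is itself among the 51 steps counted.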